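Amino, imine and methyl groups sit on or next to the reacting atoms of `[H]/N=[C:8](\[C:7](N)=[C:5](C)C)[NH2:3]>>[H]/N=[C:8]1\[C-:7](N)[C:5](C)(C)[NH2+:3]1`. Sorted by what happens to the bonds, this step stands with steps that start from one molecule, from a public data set, recomputed at one level, in which likewise a carbon-nitrogen bond forms and a carbon-carbon double bond becomes a single bond. In the steps of one class the same bonds change and the same ones share an atom; the members have at most 10 non-hydrogen atoms.

The reactant is an open-chain molecule with eight non-hydrogen atoms. C8 bears an imine group whose nitrogen carries one hydrogen, the amino nitrogen N3 with its two hydrogens, and C7. C7 bears a second amino group and is double-bonded to C5, and C5 carries two methyl groups and no hydrogen. N3 reaches C5 through C8 and C7, along a path of three bonds, all within the one molecule. In the step, C5-N3 forms, a new bond between the amino nitrogen and the carbon with the methyl groups. C7-C5 drops to a single bond. At the saddle point the reacting atoms N3, C8, C7 and C5 form a ring of four atoms. The product has a four-membered ring closed by the new bond, with the imine group attached to C8 outside the ring. N3 now bears two hydrogens and a formal positive charge. C5 now has four single bonds, to N3, C7 and the two methyl carbons. C7 bears its amino group and a formal negative charge, across the ring from N3.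

The two barriers are taken from the minimum at the reactant end of the path; one level serves throughout, B3LYP-D3(BJ)/def2-SVP in the gas phase, for geometries and harmonic frequencies too; in this class one molecule passes through the saddle point. A barrier with zero-point energy is the electronic barrier plus the change in the energy that vibrations retain at absolute zero. For this step the calculation gives 63.7 kcal/mol in electronic energy and 62.3 kcal/mol with zero-point energy: its correction is -1.4 kcal/mol. Counted over 77 of the class's steps, the correction has a median of -2.0 kcal/mol; the middle four fifths reach from -2.7 kcal/mol to -1.3 kcal/mol; the step told here lies inside that range. On a further step of the class take 2.0 kcal/mol off the electronic barrier and keep a margin of 0.7 kcal/mol: that held in at least four of five counted steps. What the median correction gives here, 61.7 kcal/mol, misses the computed 62.3 kcal/mol by 0.6 kcal/mol: inside the margin.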